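The forecaster could see the two drawn molecules, the adduct, the list of bonds that change, and the exo shape of a transition state whose reacting atoms form a ring of six; no energy, length or bond order was available to it. In the naming used from here on, partner A is `COC(=O)[c:2]1[cH:6][cH:1][cH:8]o1`, which bears C1, C2, C6 and C8, and partner B is `C[N:3]=[O:4]`, which bears N3 and O4. As drawn, the five-membered ring of partner A carries its methyl ester group on C2, while C8, on the other side of the ring oxygen, carries only hydrogen. Two bonds form, C2-N3 and C8-O4, and the ring oxygen ends up as the bridge of a bicyclic product.

The forecaster reasoned that the five-membered ring would give up its cyclic conjugation only at a cost, and that the ester group should make it a still less willing diene. It reasoned as well that the nitrogen-oxygen double bond should be an eager reaction partner, with weak pi bonding and low empty orbitals. Weighing the two, the forecaster expected a barrier of intermediate height. For the geometry, the forecaster argued that the ester group would hamper the approach to C2 and tie that carbon up in conjugation. It therefore expected the contact at C2 to be the longer of the two at the saddle point, and it expected the contact at the unsubstituted C8 to be the tighter one. The forecaster thought that the loss of cyclic conjugation should keep the transition state from being early, so it expected a central one.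

The geometry comes first. The optimised saddle point has C2-N3 at 1.80 Å at the transition state, and the forecast of 2.20 Å for C2-N3 came out 0.40 Å too long. At the other end of the ring the calculation finds C8-O4 at 1.95 Å; here the forecast of 2.02 Å for C8-O4 came out 0.07 Å too long, which counts as a hit. The guess that the contact at C2 would be the longer one does not hold: it is the shorter. The vibrational analysis shows a single imaginary frequency of 490i cm-1.

How far the electrons have moved is the next question, and a definition is needed: by bond order is meant the Wiberg bond order in the IAO basis, by charge the IAO charge, at B3LYP-D3(BJ)/def2-SVP. In these terms C2-N3 stands at 65% of its change in bond order at the transition state, and C8-O4 stands at 49% of its change in bond order. On average the two forming bonds stand at 57% of their change in bond order. On the position of the saddle point along the path, the blind forecast that the transition state would be central holds: the saddle point is central.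

The cost of reaching this geometry is split between the two molecules, and a convention for energies comes in: barriers are counted from the separated molecules; unless something else is named they are given in electronic energy, in the gas phase, at ωB97X-D/def2-SVP//B3LYP-D3(BJ)/def2-SVP. The transition state computed for this step is the exo one. In the split, the electronic distortion energy of partner A at B3LYP-D3(BJ)/def2-SVP in the gas phase, 33.6 kcal/mol, is larger than that of partner B, 10.2 kcal/mol. Set against this stands an electronic interaction energy of -23.2 kcal/mol between the two distorted partners at the transition state at B3LYP-D3(BJ)/def2-SVP in the gas phase. The climb itself comes out as a 23.0 kcal/mol barrier in electronic energy above the separated molecules at ωB97X-D/def2-SVP//B3LYP-D3(BJ)/def2-SVP in the gas phase. The blind forecast of 16.0 kcal/mol for the barrier in electronic energy above the separated molecules at ωB97X-D/def2-SVP//B3LYP-D3(BJ)/def2-SVP in the gas phase came out 7.0 kcal/mol too low.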